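In `C[C:4]1=[C:9]([OH:5])[C:3](=O)NC1=O>>[H]/[O+:5]=[C-:9]/[C:4]1(C)C(=O)N[C:3]1=O`, the reacting atoms of the reactant carry three different groups: C4 bears a methyl group, C9 bears a hydroxyl group through O5, and C3 is a carbonyl carbon. The steps classed with this one are steps that start from one molecule, taken from a public data set and computed anew; they share one pattern of bonds with it: a carbon-carbon bond forms, a carbon-carbon bond breaks, a carbon-oxygen single bond becomes a double bond and a carbon-carbon double bond becomes a single bond. Of a structure only the changing bonds, and which of them have an atom in common, decide on membership; 10 non-hydrogen atoms is the largest member's size. The reactant is a five-membered ring made up of C4, C9, C3, a ring nitrogen bearing hydrogen and a second carbonyl carbon. C4 and C9 share the ring's double bond. C3 stands between C9 and the nitrogen, and the second carbonyl carbon stands between C4 and the nitrogen. C3-C4 forms and C3-C9 breaks, which moves C3 from C9 onto C4. At the saddle point, C3, C4 and C9 form a three-membered ring, and O5 lies outside it. C9-O5 rises to a double bond, and C9-C4 drops to a single bond. The product holds a new four-membered ring of C4, C3, the nitrogen and the second carbonyl carbon. C4 now bears the methyl group and C9, which stands outside the ring. C9 is bonded to C4 and O5 alone and carries a formal negative charge, while O5 bears its hydrogen and a formal positive charge. On geometries from B3LYP-D3(BJ)/def2-SVP throughout: electronic energies in the gas phase, with barriers from the minimum at the reactant end of the path. Between M06-2X/def2-TZVP and ωB97M-V/def2-TZVP this step's barrier moves by -2.3 kcal/mol: from 82.0 kcal/mol to 79.7 kcal/mol. Of its class 73 steps are computed alike: for them that move has a median of -1.0 kcal/mol, and eight of ten lie between -1.7 kcal/mol and 0.0 kcal/mol: this step lies under the lower end of that span. For a next step of this class computed alike, add the class's median to its barrier at M06-2X/def2-TZVP and allow 1.0 kcal/mol either way for the barrier at ωB97M-V/def2-TZVP: of the steps counted, eight of ten or more bear that out. Taken as it is, this step's barrier at M06-2X/def2-TZVP misses the one at ωB97M-V/def2-TZVP by 2.3 kcal/mol; with the median added the sum reads 81.0 kcal/mol and misses by 1.3 kcal/mol: outside the allowance. The 73 steps counted include this step.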